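`C1CC([C:7]2=[CH:2][CH2:3][N:8]=[N:9][CH2:1]2)C1`

You have two bonds to break here, C1-N9 and C3-N8, and you can find both in the reaction as drawn: `C1CC([C:7]2=[CH:2][CH2:3][N:8]=[N:9][CH2:1]2)C1>>C1CC([C:7]([CH:2]=[CH2:3])=[CH2:1])C1.[N:9]#[N:8]`. The step drawn here, read from left to right, is a retro-Diels-Alder loss of dinitrogen from a 3,6-dihydropyridazine to a diene. What is on the left of the arrow? You see a six-membered ring with two neighbouring nitrogens in it and a cyclobutyl group, a four-membered carbon ring, on one of its carbons. Walk the ring once: C7, C2, C3, N8, N9, C1, and back to C7. Two of its bonds are drawn double, C7-C2 and N8-N9. What is on the right? You have two separate molecules: an open-chain diene with the carbons in the row C1, C7, C2, C3, and dinitrogen, made of N8 and N9. Which bonds are new? No two atoms are joined on the right that were apart on the left; the change lies between old neighbours. C1-C7 rises to a double bond. C2-C3 rises to a double bond. C7-C2 drops to a single bond. N8-N9 becomes a triple bond. And what sits at the reacting atoms? N8 and N9 carry no hydrogen. C1 and C3 each carry two hydrogens and end up as the methylene ends of the diene. C2 carries one hydrogen, and C7 carries the cyclobutyl group.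

The comparison is of electronic energies in the gas phase; the geometries come from B3LYP-D3(BJ)/def2-SVP and stay the same at both levels; reaction energies are differences between the separate, relaxed molecules of the two sides. This step's reaction energy reads -36.6 kcal/mol at M06-2X/def2-TZVP and -35.6 kcal/mol at ωB97M-V/def2-TZVP, a shift of +1.0 kcal/mol. In this class, with 345 steps counted, the same change of level shifts the reaction energy by +1.1 kcal/mol in the median, by +0.6 kcal/mol to +1.8 kcal/mol in eight of ten; among those counted, this step lies inside that span. For a further step in this class, the reaction energy at ωB97M-V/def2-TZVP is estimated as the one at M06-2X/def2-TZVP plus 1.1 kcal/mol, with a margin of 0.7 kcal/mol, that span's farthest reach from its median; it is the shift's spread that the margin measures: how near either level comes to the true value is another matter. Worked on this step, -36.6 kcal/mol plus 1.1 kcal/mol makes -35.5 kcal/mol, against -35.6 kcal/mol at ωB97M-V/def2-TZVP, a gap of 0.1 kcal/mol, inside the margin.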